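`c1(Cl)c(ccc(c1)Cl)C(=O)NC[C@]1([C@H]2CN(C[C@@H:6]12)S(=O)(=O)c1cccnc1)CC1CC1.c1cccc2C([N:7]([O:3])C(=O)c21)=O`

The bonds to be made and broken here are H6-O3 and C6-H6, and this reaction carries them: `c1(Cl)c(ccc(c1)Cl)C(=O)NC[C@]1([C@H]2CN(C[C@@H:6]12)S(=O)(=O)c1cccnc1)CC1CC1.c1cccc2C([N:7]([O:3])C(=O)c21)=O>>c1cc(cc(c1C(NC[C@]1([C@@H]2[C:6]1CN(C2)S(=O)(c1cccnc1)=O)CC1CC1)=O)Cl)Cl.c1c2C(=O)[N:7]([OH:3])C(=O)c2ccc1`. Compare the two sides and you can read it off: C6-H6 breaks and H6-O3 forms. In kind, the step is a hydrogen atom transfer to the phthalimide N-oxyl radical.

What sits on and around the reacting atoms? The substrate holds a three-membered ring fused to a five-membered ring, and a nitrogen in the five-membered ring bears a sulfonyl group. C6 is shared by both rings. Besides H6, C6 carries three carbons, and one of them bears a cyclopropylmethyl group and the arm with the amide. Now the other partner: O3 sits on N7, and N7 is flanked by two carbonyl groups. In the products, C6 has lost H6 and O3 bears it.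

So you have three questions. How far apart are C6 and H6 at the transition state, and how close are H6 and O3? What happens to N7-O3, a bond that the drawing neither makes nor breaks? And how large is the barrier?

Take the lengths. For C6-H6 you begin with a C6-H6 distance of 1.08 Å at the reactant end of the path, and the transition state shows lengths of 1.11 Å for H6-O3 and 1.40 Å for C6-H6 at the transition state. Compare that with an H6-O3 distance of 0.98 Å at the path's end. Now N7-O3: the computed structures give an N7-O3 distance of 1.25 Å at the path's reactant end, an N7-O3 distance of 1.34 Å at the saddle and an N7-O3 distance of 1.36 Å at the path's end.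

Now the energies. Note that barriers count from the two partners' complex, as gas-phase free energy (low modes treated after Grimme, 1 atm and 298 K). The geometries and energies were produced by a neural network potential, OrbMol v2. The potential mimics ωB97M-V/def2-TZVPD. Each electronic energy includes a correction from a small network trained on similar steps at the potential's target DFT level. How high, then, is the barrier? The step has an activation barrier of 29.3 kcal/mol. And where does it finish? The two sides are separated by a 26.2 kcal/mol reaction energy between the path's two minima, the products staying together as one complex. A single conformer and arrangement of the partners was followed, and a lower one may exist. The correction enters the electronic energy only, and the thermal terms are the potential's own.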